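One place changes in this series: the group carried by the methylene on the inner carbon of the alkyne. Six groups are tried there: isopropoxy, dimethylcarbamoyl, (methoxycarbonyl)methyl, 1,3-dioxolan-2-yl, acetyl(methyl)amino and tert-butyl. Everything else stays put. The partner is always the diazo compound `CC(C)=[N+]=[N-]`, and the far end of the alkyne always carries its one hydrogen. With the isopropoxy member as the example, the reaction is drawn as `C[C:7](C)=[N+:2]=[N-:6].CC(C)OC[C:9]#[CH:4]>>CC(C)OC[C:9]1=[CH:4][N:6]=[N:2][C:7]1(C)C`.

Two new bonds form in the same step: C7-C9 and N6-C4. C7-N2 drops to a single bond. In the drawn product `CC(C)OC[C:9]1=[CH:4][N:6]=[N:2][C:7]1(C)C`, C4 and C9 are joined by a double bond, and so are N2 and N6. That product has a ring of five atoms: C7, N2, N6, C4 and C9. At the transition state, the reacting atoms form a ring of five atoms in all six members.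

The varied group stands on the methylene bonded to C9, and in no member is it bonded directly to a reacting atom. As drawn, the members sort by the atom that joins the group to that methylene. It is oxygen in the isopropoxy member, `C#CCOC(C)C`, and nitrogen in the acetyl(methyl)amino member, `C#CCN(C)C(C)=O`. The other four use carbon, and that carbon differs. In the dimethylcarbamoyl member, `C#CCC(=O)N(C)C`, it is a carbonyl carbon. In the (methoxycarbonyl)methyl member, `C#CCCC(=O)OC`, it is a second methylene, with the ester group beyond it. In the 1,3-dioxolan-2-yl member, `C#CCC1OCCO1`, it carries two oxygens of a ring, and in the tert-butyl member, `C#CCC(C)(C)C`, it carries three methyl groups.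

What does this one group do to the energy of closing the ring, and how high is the climb that leads there? The setting, unless another is named: electronic energy, ωB97M-V/def2-TZVP//B3LYP-D3(BJ)/def2-SVP, the gas phase, with a barrier measured from the separated molecules.

Start with the energy of the whole reaction. In rising order of the reaction energy in electronic energy between the separate, relaxed molecules of the two sides at ωB97M-V/def2-TZVP//B3LYP-D3(BJ)/def2-SVP in the gas phase: the acetyl(methyl)amino member, -63.1 kcal/mol; the dimethylcarbamoyl member, -62.0 kcal/mol, and the isopropoxy member, -61.6 kcal/mol, about the same; the (methoxycarbonyl)methyl member, -60.5 kcal/mol, and the 1,3-dioxolan-2-yl member, -60.5 kcal/mol, about the same; the tert-butyl member, -57.5 kcal/mol.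

Now put the barriers of the same six beside those values. Across the series the barrier in electronic energy above the separated molecules at ωB97M-V/def2-TZVP//B3LYP-D3(BJ)/def2-SVP in the gas phase goes up as the reaction energy in electronic energy between the separate, relaxed molecules of the two sides at ωB97M-V/def2-TZVP//B3LYP-D3(BJ)/def2-SVP in the gas phase goes up. For a figure on that relation, a line through the 6 members gives the barrier in electronic energy above the separated molecules at ωB97M-V/def2-TZVP//B3LYP-D3(BJ)/def2-SVP in the gas phase a slope of 0.7 kcal/mol per kcal/mol against the reaction energy in electronic energy between the separate, relaxed molecules of the two sides at ωB97M-V/def2-TZVP//B3LYP-D3(BJ)/def2-SVP in the gas phase, with r squared 0.83 and a scatter of 0.6 kcal/mol.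

A practical test of any such line is to leave one member out and ask where the line puts it. Here the member left out carries the tert-butyl group. A line against the reaction energy in electronic energy between the separate, relaxed molecules of the two sides at ωB97M-V/def2-TZVP//B3LYP-D3(BJ)/def2-SVP in the gas phase that was fitted without the tert-butyl member puts the barrier in electronic energy above the separated molecules at ωB97M-V/def2-TZVP//B3LYP-D3(BJ)/def2-SVP in the gas phase of that member at 16.5 kcal/mol, which came out 2.4 kcal/mol too high.

Now the barriers themselves, a few at a time. The lowest barriers in electronic energy above the separated molecules at ωB97M-V/def2-TZVP//B3LYP-D3(BJ)/def2-SVP in the gas phase in the series are about the same: 10.4 kcal/mol for the acetyl(methyl)amino member and 10.9 kcal/mol for the dimethylcarbamoyl member. The isopropoxy group gives a barrier for the isopropoxy member of 12.1 kcal/mol in electronic energy above the separated molecules at ωB97M-V/def2-TZVP//B3LYP-D3(BJ)/def2-SVP in the gas phase. The barrier in electronic energy above the separated molecules at ωB97M-V/def2-TZVP//B3LYP-D3(BJ)/def2-SVP in the gas phase for the (methoxycarbonyl)methyl member, 12.9 kcal/mol, and that for the 1,3-dioxolan-2-yl member, 13.5 kcal/mol, are about the same. For the tert-butyl group, the calculation has a barrier for the tert-butyl member of 14.2 kcal/mol in electronic energy above the separated molecules at ωB97M-V/def2-TZVP//B3LYP-D3(BJ)/def2-SVP in the gas phase. That leaves a range of 3.8 kcal/mol between the lowest and the highest value of the barrier in electronic energy above the separated molecules at ωB97M-V/def2-TZVP//B3LYP-D3(BJ)/def2-SVP in the gas phase in the series.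

What does the transition state look like in these members, and how far have the new bonds come there? Charges are IAO charges and bond orders are Wiberg bond orders in the IAO basis, at B3LYP-D3(BJ)/def2-SVP. The transition state is early in all six members. On average the two forming bonds stand at 25% of their change in bond order at the transition state of the acetyl(methyl)amino member, and on average the two forming bonds stand at 26% of their change in bond order at the transition state of the tert-butyl member.

Does one new bond run ahead of the other? C7-C9 and N6-C4 are about equally far along at the transition state of the acetyl(methyl)amino member, and at the transition state of the isopropoxy member, C7-C9 and N6-C4 are about equally far along.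

Does the reaction energy go along with the barrier, pair by pair?

Among the six members, in every pair that differs in both, the lower barrier in electronic energy above the separated molecules at ωB97M-V/def2-TZVP//B3LYP-D3(BJ)/def2-SVP in the gas phase goes with the lower reaction energy between the separate, relaxed molecules of the two sides; in one further pair the barrier differs though the reaction energy does not.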